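How do I read the step `CC(C)C[C@H:5]([CH3:7])[O:8][CH:3]=[O:2]>>CC(C)C[CH:5]=[CH2:7].[O:8]=[CH:3][OH:2]`, and what margin do I keep on a further step of its class?

H7-O2 has to be made, and H7-C7 and C5-O8 have to be broken. As drawn, from left to right, this step is an ester pyrolysis (syn elimination of an acid from a carboxylic or carbonic ester). On the left stands one molecule, the formate ester `CC(C)C[C@H:5]([CH3:7])[O:8][CH:3]=[O:2]`. On the right stand two molecules: the alkene `[CH2:7]=[CH:5]CC(C)C` and formic acid `[O:8]=[CH:3][OH:2]`. In the ester, O8 links C5 to C3, and C3 carries one hydrogen and the doubly bonded O2. C5 is a stereocentre as drawn, and besides O8 and C7 it carries one hydrogen and an isobutyl chain. C7 is a methyl carbon, and H7 is one of its three hydrogens. C7-C5 rises to a double bond in the alkene. In the acid, O8-C3 rises to a double bond and C3-O2 drops to a single bond. At the transition state, H7, O2, C3, O8, C5 and C7 form a ring of six atoms.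

A reaction energy is the difference between the separate, relaxed molecules of the two sides; the two levels differ in how the energy is computed, not in the structures: the geometries are those of B3LYP-D3(BJ)/def2-SVP; all energies are electronic energies in the gas phase. From B3LYP-D3(BJ)/def2-SVP to B3LYP-D3(BJ)/def2-TZVP this step's reaction energy goes from 23.8 kcal/mol to 18.4 kcal/mol, a shift of -5.4 kcal/mol. In this class, with 220 steps counted, the shift has its median at -5.3 kcal/mol; -6.3 kcal/mol to -4.7 kcal/mol holds eight of ten; this step, one of those counted, lies inside that span. For a further step of this class, take 5.3 kcal/mol off the value at B3LYP-D3(BJ)/def2-SVP, and the result estimates that step's reaction energy at B3LYP-D3(BJ)/def2-TZVP, usually to within 1.0 kcal/mol, as far as that span reaches from the median; it is the shift's spread that the margin measures: how near either level comes to the true value is another matter. This step by the rule: 23.8 kcal/mol less 5.3 kcal/mol comes to 18.5 kcal/mol; at B3LYP-D3(BJ)/def2-TZVP the calculation gives 18.4 kcal/mol; the difference, 0.1 kcal/mol, is inside the margin.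

How often such an estimate holds was counted on some computed cases of the class; for further cases it may hold less often.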